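What changes between the two sides of this step, atom by atom?

Start with the groups at the reacting atoms. On the left stand `C[C:8]#[N+:4][N-:2]c1ccccc1`, with a methyl group on C8 and a phenyl ring on N2, and `CC(=O)[C:6]#[CH:3]`, with an acetyl group on C6 and one hydrogen on C3. On the right stands `CC(=O)[c:6]1[c:8](C)[n:4][n:2](-c2ccccc2)[cH:3]1`.

As drawn, from left to right, this step is a 1,3-dipolar cycloaddition of a nitrile imine to an alkyne.

The nitrile imine is a chain of three atoms, C8, N4 and N2, with C8-N4 drawn as a triple bond. N4 carries a formal positive charge, and N2 beside it carries a formal negative charge. The alkyne is a terminal one, with C6-C3 drawn as its triple bond. C6 is bonded to the carbonyl carbon of the acetyl group, and C3 is the end of the chain.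

Two bonds form between the partners: C8-C6 and N2-C3. As drawn, no bond between labelled atoms is gone, and every atom of both reactants stands in the product. The product is a pyrazole, a five-membered ring with two adjacent nitrogens. Read round, the ring runs C8, N4, N2, C3, C6 and back to C8. On this side C8-N4 and C6-C3 are ring bonds, and N4 and N2 carry no formal charge. N2 now has three neighbours: N4, C3 and a carbon of the phenyl ring. The acetyl group stands on the ring carbon beside the methyl-bearing C8, and the carbon with the hydrogen stands beside N2.

Each reaction energy is taken between the separate, relaxed molecules of the two sides; all energies are electronic energies in the gas phase; the two levels differ in how the energy is computed, not in the structures: the geometries are those of B3LYP-D3(BJ)/def2-SVP.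

This step's reaction energy reads -114.1 kcal/mol at B3LYP-D3(BJ)/def2-SVP and -106.1 kcal/mol at B3LYP-D3(BJ)/def2-TZVP: a shift of +8.0 kcal/mol.

In this class, with 384 steps counted, shifts run from +7.9 kcal/mol to +10.2 kcal/mol in eight cases of ten, with a median of +8.7 kcal/mol; this step is among those counted and lies inside that span.

As to a further step of the class, the estimate of the reaction energy at B3LYP-D3(BJ)/def2-TZVP is the value at B3LYP-D3(BJ)/def2-SVP plus 8.7 kcal/mol, give or take 1.5 kcal/mol (how far that span reaches from its median); the margin tells how well the one level can stand in for the other in this class, not how accurate either is.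

This step by the rule: -114.1 kcal/mol plus 8.7 kcal/mol comes to -105.4 kcal/mol; the calculation at B3LYP-D3(BJ)/def2-TZVP has -106.1 kcal/mol; the two values lie 0.7 kcal/mol apart, inside the margin.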